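Look at the board, where we have drawn what the forecaster saw: `O=C(C[N:7](CCC)CCC)N1N=C(C)C[C@H]1c1cc(Br)ccc1O.[CH2:8](C=C)[Br:6]>>c1([C@@H]2CC(C)=NN2C(=O)C[N+:7](CCC)(CCC)[CH2:8]C=C)cc(ccc1O)Br.[Br-:6]`. What happens here is a displacement of halide from an alkyl halide by a tertiary amine. The forecaster thought of charge at once: two neutral partners should give an ion pair. Only the attraction inside that pair would pay for the separation of charge. The forecaster expected that cost to raise the barrier. The forecaster argued that the vinyl group beside C8 should ease the breaking bond. The forecaster judged that bromide should leave readily. Against this, the propyl chains on N7 should hinder the attack. The forecaster reasoned that the neighbouring amide should make N7 a weaker nucleophile. The forecaster thought that the phenol hydroxyl group might give the departing bromide some relief. The forecaster guessed one barrier from that balance. For the geometry, the forecaster expected C8-Br6 to stretch clearly beyond its normal length. The forecaster expected N7-C8 to stay clearly longer than its final value. It reasoned that the allylic centre and the amine should keep that bond a little looser than in simple methyl cases.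

We read the labels together. In the substrate, N7 carries two propyl chains and the methylene next to the amide carbonyl. In the allyl bromide, C8 carries Br6 and stands next to the vinyl group. In the product, N7 bears a formal positive charge and four carbon groups, and Br6 stands alone as bromide. N7-C8 forms and C8-Br6 breaks.

Now we turn to the calculation. The energies and coordinates stem from OrbMol v2 (a neural network potential). The measure is gas-phase free energy (low modes treated after Grimme, 298 K, 1 atm), from the partners' complex, unless noted. How high is the step? The calculation yields a barrier that comes to 20.0 kcal/mol. The blind forecast of 19.0 kcal/mol for the barrier lies 1.0 kcal/mol under the calculated value. The path was traced from a single starting conformer.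

GFN2-xTB supplied both the charges and the Wiberg bond orders. How far have the two bonds changed? The saddle point has N7-C8 with a bond order of 0.25 at the saddle point and C8-Br6 with a bond order of 0.51.

Take the bromide side. The reactant has C8-Br6 measuring 1.97 Å in the path's first minimum, and the saddle point has C8-Br6 measuring 2.50 Å at the transition state. The forecast of 2.52 Å for C8-Br6 is 0.02 Å longer than the calculated value.

Now the nitrogen side. The product shows N7-C8 at 1.53 Å at the end of the path. The transition state shows an N7-C8 distance of 2.19 Å at the saddle point. The guess of 2.10 Å for N7-C8 is 0.09 Å shorter than the calculated value. The potential approximates ωB97M-V with def2-TZVPD.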